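`CC[N+:6](C)([O-:1])[CH2:9]C`

Two bonds to deal with. C9-O1 forms. C9-N6 breaks. That is the whole list, and I commit to it.

I start from `CC[N+:6](C)([O-:1])[CH2:9]C`. N6 carries a formal positive charge and four substituents: O1, a methyl group and two ethyl groups. O1 carries the formal negative charge and is bonded to N6 alone. C9 is the methylene carbon of one ethyl group. In the product `CC[N:6](C)[O:1][CH2:9]C` that same carbon sits on O1. N6 keeps O1, the methyl group and the other ethyl group. Both formal charges are gone. So the ethyl group moves from N6 to the neighbouring O1, and the nitrogen-oxygen link stays drawn as a single bond on both sides.

Now I need energies, and I need a convention. Here it is: barriers are counted from the minimum at the reactant end of the path; unless something else is named they are given in electronic energy, in the gas phase, at B3LYP-D3(BJ)/def2-SVP. The saddle point and the minima on both sides were optimised at B3LYP-D3(BJ)/def2-SVP. Every other level is a single point on those geometries.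

What is open? How high is the barrier at the geometry's own level? What do the two other levels give for the same saddle point? Which way does each shift go, and by how much?

Barriers first. For the migration of the ethyl group, with the saddle point and the minima on both sides kept as optimised at B3LYP-D3(BJ)/def2-SVP, the barrier in electronic energy above the minimum at the reactant end of the path in the gas phase comes to 57.0 kcal/mol at B3LYP-D3(BJ)/def2-SVP, 63.1 kcal/mol at M06-2X/def2-TZVP and 60.1 kcal/mol at ωB97M-V/def2-TZVP.

Next the reaction energies, level by level. At the geometry's own level the calculation finds a reaction energy in electronic energy between the minima at the two ends of the path at B3LYP-D3(BJ)/def2-SVP in the gas phase that comes to -17.2 kcal/mol. The next level yields a reaction energy in electronic energy between the minima at the two ends of the path at M06-2X/def2-TZVP//B3LYP-D3(BJ)/def2-SVP in the gas phase that comes to -12.6 kcal/mol. The third one comes out with a reaction energy in electronic energy between the minima at the two ends of the path at ωB97M-V/def2-TZVP//B3LYP-D3(BJ)/def2-SVP in the gas phase that comes to -13.2 kcal/mol.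

Now the shifts against the geometry's own level, in the same order. For the barrier, going from B3LYP-D3(BJ)/def2-SVP to M06-2X/def2-TZVP//B3LYP-D3(BJ)/def2-SVP, in electronic energy in the gas phase, raises the barrier, counted from the minimum at the reactant end of the path, by 6.1 kcal/mol. And then, going from B3LYP-D3(BJ)/def2-SVP to ωB97M-V/def2-TZVP//B3LYP-D3(BJ)/def2-SVP, in electronic energy in the gas phase, raises the barrier, counted from the minimum at the reactant end of the path, by 3.1 kcal/mol.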